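`CN=[C:6]=[N:7]C(C)C.C[C:5](=[O:9])[OH:1]`

Which bonds have to be made and which broken among N7-H1, C6-O9 and O1-H1? Start from the reaction as drawn: `CN=[C:6]=[N:7]C(C)C.C[C:5](=[O:9])[OH:1]>>C/N=[C:6](/[NH:7]C(C)C)[O:9][C:5](C)=[O:1]`. The step drawn here, read from left to right, is an addition of a carboxylic acid to a carbodiimide over a ring of six, giving the O-acylisourea.

What are you looking at on the left? One molecule is the carbodiimide: C6 is bonded to two nitrogens, by a double bond to each. N7 carries an isopropyl group, and the other nitrogen carries a methyl group. The second molecule is acetic acid, in which C5 bears a methyl group, a double bond to O9 and a single bond to O1, and O1 bears H1. And on the right? You have one molecule, the O-acylisourea. Which bonds are new there? N7-H1 forms, and C6-O9 forms. Which bond is gone? O1-H1 breaks, so H1 passes from O1 to N7. Now look at the drawn bond orders. N7-C6 drops to a single bond, O9-C5 drops to a single bond, and C5-O1 rises to a double bond. What do you find at C6 on the product side? It has a double bond to the nitrogen with the methyl group and single bonds to N7 and O9. N7 has the former H1 and the isopropyl group beside C6.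

All energies are electronic energies in the gas phase; one set of geometries, optimised at B3LYP-D3(BJ)/def2-SVP, serves both levels; each reaction energy is taken between the separate, relaxed molecules of the two sides. This step's reaction energy is -20.9 kcal/mol at B3LYP-D3(BJ)/def2-SVP and -13.9 kcal/mol at B3LYP-D3(BJ)/def2-TZVP; the shift is +7.0 kcal/mol. Among the 71 steps counted for this class, the shift has a median of +6.5 kcal/mol, eight of ten from +6.1 kcal/mol to +7.3 kcal/mol; this step is not among those counted; it lies inside that span. For a further step in this class, its reaction energy at B3LYP-D3(BJ)/def2-SVP plus 6.5 kcal/mol stands for the one at B3LYP-D3(BJ)/def2-TZVP, give or take 0.8 kcal/mol, that span's farthest reach from its median; what the margin covers is the shift's spread among the counted steps, not the error of either level. Applied to this step, the rule turns -20.9 kcal/mol into -14.4 kcal/mol (plus 6.5 kcal/mol); at B3LYP-D3(BJ)/def2-TZVP the calculation gives -13.9 kcal/mol; the two values lie 0.5 kcal/mol apart, inside the margin; without the median shift the two values lie 7.0 kcal/mol apart.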